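Which bonds have to be made and broken in the step `CC[C:8](C)=[N+:3]=[N-:4].O=C(C(F)(F)F)[CH:2]=[CH2:1]>>CC[C@@:8]1(C)[N:3]=[N:4][C@H:2](C(=O)C(F)(F)F)[CH2:1]1`, what barrier does the calculation give for it, and what is to be allowed for on a next step of its class?

As drawn, from left to right, this step is a 1,3-dipolar cycloaddition of a diazo compound to an alkene.

C8-C1 and N4-C2 are the two bonds that have to be made, and neither exists in the reactants. The other changes as drawn are changes of order: C8-N3 drops to a single bond, and C1-C2 drops to a single bond. N3-N4 is drawn as a double bond on both sides of the arrow.

The first molecule, `CC[C:8](C)=[N+:3]=[N-:4]`, is the diazo compound. Its carbon C8 bears a methyl group and an ethyl group, carries no hydrogen, and is double-bonded to N3, which has the formal positive charge; N4, at the end of the chain, has the formal negative charge. The second molecule, `[CH2:1]=[CH:2]C(=O)C(F)(F)F`, is a ketone with a vinyl group on one side of its carbonyl group and a trifluoromethyl group on the other. C1 is the methylene end of the alkene, and C2 is the alkene carbon that bears one hydrogen and the carbonyl carbon. At the saddle point the reacting atoms form a ring of five atoms, and the ketone's carbonyl group is s-cis to the reacting C1-C2 double bond.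

The product, `CC[C@:8]1(C)[CH2:1][C@@H:2](C(=O)C(F)(F)F)[N:4]=[N:3]1`, holds a new five-membered ring of C8, N3, N4, C2 and C1, with no formal charge on either nitrogen. C8 now bears the methyl group, the ethyl group, N3 and C1, and C2 bears its hydrogen, the ketone group, N4 and C1; both carbons are drawn with a defined configuration.

The geometries come from B3LYP-D3(BJ)/def2-SVP; the barriers, electronic energies in the gas phase, count from the complex of the two partners. A complex of the two molecules lies 8.8 kcal/mol below them at B3LYP-D3(BJ)/def2-SVP, and the saddle point 4.2 kcal/mol below them: counted from the separated molecules the barrier would be negative, so the barriers here count from the complex. The depth of the complex is no sharp number here: in a double-zeta basis close partners borrow each other's basis functions, and that lowers both the complex and the transition state by a few kcal/mol against the separated molecules. 4.6 kcal/mol at B3LYP-D3(BJ)/def2-SVP, 4.7 kcal/mol at B3LYP-D3(BJ)/def2-TZVP: this step's barrier moves by +0.1 kcal/mol between the two. For that change the class's median is +1.0 kcal/mol over 674 steps computed alike; eight of ten lie between +0.4 kcal/mol and +1.7 kcal/mol; this step lies under the lower end of that span. What to allow for on a next step of this class computed alike: 0.7 kcal/mol around the barrier at B3LYP-D3(BJ)/def2-SVP with the class's median added, as in eight of ten or more of these steps. For this step the sum is 5.6 kcal/mol and the barrier at B3LYP-D3(BJ)/def2-TZVP 4.7 kcal/mol: 0.9 kcal/mol apart, outside the allowance; taken as it is, the barrier at B3LYP-D3(BJ)/def2-SVP misses that at B3LYP-D3(BJ)/def2-TZVP by 0.1 kcal/mol; this step is one of the 674 steps counted.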